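`[CH:9]#[N+:5][S-:1].CS[CH:6]=[CH2:2]>>CS[C@H:6]1[CH:9]=[N:5][S:1][CH2:2]1`

`Fc1cc(F)cc([C:9]#[N+:5][S-:1])c1.CS[CH:6]=[CH2:2]>>CS[C@@H:6]1[C:9](c2cc(F)cc(F)c2)=[N:5][S:1][CH2:2]1`

Each of the two reactions drawn here, read from left to right, is a 1,3-dipolar cycloaddition of a nitrile sulfide to an alkene.

What stays the same is the alkene: a vinyl group with a methylthio group on it, where C6 carries the methylthio sulfur and C2 is the methylene end. The three-atom unit that adds across it is also common to both reactions: a chain of C9, N5 and S1, drawn with a triple bond from C9 to N5, a positive charge on N5 and a negative charge on S1.

In the hydrogen member and the 3,5-difluorophenyl member alike, two bonds form: C9-C6 and S1-C2. No bond is drawn as breaking outright. C6-C2 drops to a single bond, and C9-N5 is drawn as a double bond in the product. The charges on N5 and S1 are gone from the drawn product.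

The one change is the group on C9, a reacting atom that gains a bond. The hydrogen member has a plain hydrogen there. The 3,5-difluorophenyl member has a benzene ring joined to C9 through one ring carbon, with a fluorine on each of the two ring carbons meta to that one.

Each product is a neutral five-membered ring of C6, C9, N5, S1 and C2. The methylthio group stays on C6, and the varied group stays on C9, right beside the ring nitrogen N5.

Two barriers that lie 1.0 kcal/mol or less apart count as too close to call; one set of geometries, from B3LYP-D3(BJ)/def2-SVP, serves both kinds of energy, and the harmonic frequencies come from there too; every barrier below is computed at B3LYP-D3(BJ)/def2-SVP in the gas phase; the two barriers have the same kind of zero: the separated molecules; a free energy here means 298.15 K and an ideal gas at 1 atm for every molecule; the free energy, unlike the electronic energy, counts that two separate molecules give up free motion to reach one saddle point.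

The hydrogen member's barrier stands at 5.9 kcal/mol and the 3,5-difluorophenyl member's at 5.4 kcal/mol in electronic energy; the gap, 0.5 kcal/mol, is too close to call.

In free energy one finds a barrier of 17.8 kcal/mol for the hydrogen member and of 18.9 kcal/mol for the 3,5-difluorophenyl member: the hydrogen member has the lower barrier, by 1.1 kcal/mol.

From electronic energy to free energy the hydrogen member's barrier moves by +11.9 kcal/mol and the 3,5-difluorophenyl member's by +13.5 kcal/mol; the 3,5-difluorophenyl member's barrier less the hydrogen member's makes a gap of -0.5 kcal/mol before the change and of +1.1 kcal/mol after, a move of 1.6 kcal/mol.

Among 522 counted pairs that 364 reactions of the class form, a gap moves by 0.5 kcal/mol in the median where a barrier moves by 13.0 kcal/mol (sizes alone), and by 1.0 kcal/mol or less in eight pairs of ten; the order that is called in electronic energy, in 284 pairs, stands in free energy in 229, is turned round in 1 and is too close to call in 54; the count takes in this pair too.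

If a further pair of this class is in question, the gap in free energy is estimated as the gap in electronic energy, plus or minus 1.0 kcal/mol in eight cases of ten; a single barrier is another matter: its median move, 13.0 kcal/mol, is at least twice the gap's, 0.5 kcal/mol; how true the harmonic treatment is lies outside these numbers.

For this pair the gap's move is 1.6 kcal/mol: beyond the 1.0 kcal/mol that covers eight cases of ten; in electronic energy the two are too close to call; in free energy the hydrogen member has the lower barrier.

How often such an estimate holds was counted on some computed cases of the class; for further cases it may hold less often.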